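The forecaster could see two drawn structures, the list of bonds that change, and the method to be used. It could see no energy, no length and no bond order. The reactant is `C[O:1][CH2:2][CH:4](N)[N:5](C)N` and the product is `C[O:1][CH:4](N)[CH2:2][N:5](C)N`.

What do the drawings say? In the reactant the methoxy oxygen O1 sits on the methylene carbon C2. The neighbouring carbon C4 carries a free amino group and the hydrazine nitrogen N5. In the product the two groups have changed places. C2-O1 breaks and C4-N5 breaks; C2-N5 forms and C4-O1 forms. The carbon-carbon link between C2 and C4 stays as drawn. The reacting atoms O1, C2, C4 and N5 make up a ring of four atoms at the transition state.

How would the swap run? The forecaster pictured one event in which each heteroatom slides across the carbon-carbon link. It reasoned that every breaking bond would have a forming partner, and that no lasting separation of charge would arise.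

How costly should that be? The forecaster argued that an exchange through four centres in a neutral, saturated framework would be intrinsically expensive. It thought that both carbons would take on positive character on the way. It assumed that the lone pairs of O1 and N5 could steady this only in part, since they would be tied up in the bridging. The amino group on C4 was expected to ease the climb somewhat. On this reasoning the forecaster concluded that the barrier would be very high.

Where along the path should the saddle point lie? The forecaster judged that reactant and product would be close in energy, since each was thought to have one carbon with two heteroatoms whose lone pairs would steady it. From so even a swap it inferred that the transition state would be central. It expected stretched partial bonds at C2, and it guessed the one to oxygen to be somewhat shorter than the one to nitrogen.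

Now the calculation, beginning with geometry at C2. The bond to oxygen starts with C2-O1 at 1.40 Å at the reactant end of the path, and the optimised saddle point has C2-O1 at 1.96 Å at the transition state. The forecast of 2.00 Å for C2-O1 came out 0.04 Å too long, which counts as a hit.

The new bond to nitrogen comes next. The same structure has C2-N5 at 1.80 Å, on the way to C2-N5 at 1.45 Å at the product end of the path. For this distance, the blind forecast of 2.10 Å for C2-N5 at the transition state came out 0.30 Å too long.

What of the two bonds at C4? The saddle point shows C4-N5 at 1.97 Å and C4-O1 at 2.34 Å.

How far has each bond come? A convention is needed here: by bond order is meant the Wiberg bond order in the IAO basis, by charge the IAO charge, at B3LYP-D3(BJ)/def2-SVP. Of the two breaking bonds, C2-O1 has made 67% of its change in bond order at the transition state, and C4-N5 has made 64% of its change in bond order. Of the two forming bonds, C2-N5 has made 52% of its change in bond order, while C4-O1 has made 9% of its change in bond order. As for the sequence at C4, along the path C4-O1 lags behind C4-N5. The oxygen passes from O1 with a charge of -0.39 e at the reactant end of the path to O1 with a charge of -0.63 e at the transition state.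

These four figures can be averaged: on average the four forming and breaking bonds stand at 48% of their change in bond order. On the place of the saddle point, the blind forecast that the transition state would be central holds: this is a central transition state.

One question remains: how high is the climb? For what comes now, energies are given in electronic energy at M06-2X/def2-TZVP//B3LYP-D3(BJ)/def2-SVP in the gas phase, unless something else is named, and a barrier is counted from the minimum at the reactant end of the path. The two minima are set apart by a reaction energy of 0.2 kcal/mol in electronic energy between the minima at the two ends of the path at M06-2X/def2-TZVP//B3LYP-D3(BJ)/def2-SVP in the gas phase. Between them the four-atom ring costs a barrier of 83.6 kcal/mol in electronic energy above the minimum at the reactant end of the path at M06-2X/def2-TZVP//B3LYP-D3(BJ)/def2-SVP in the gas phase. The blind forecast of 52.0 kcal/mol for the barrier in electronic energy above the minimum at the reactant end of the path at M06-2X/def2-TZVP//B3LYP-D3(BJ)/def2-SVP in the gas phase came out 31.6 kcal/mol too low.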